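Let us start with what the drawing gives us. The step on the board is `[CH:2]#[N+:1][NH-:9].C[C:8](C)=[CH:4]C1CCC1>>C[C:8]1(C)[CH:2]=[N:1][NH:9][C@@H:4]1C1CCC1`. In the first molecule, C2 carries one hydrogen and a triple bond to N1. N1 bears the formal positive charge, and its neighbour N9 carries one hydrogen and the formal negative charge. In the second molecule, a double bond joins C8 and C4; C8 carries two methyl groups, and C4 carries one hydrogen and a cyclobutane ring.

The step drawn here, read from left to right, is a 1,3-dipolar cycloaddition of a nitrile imine to an alkene.

Two bonds form, C2-C8 and N9-C4, while C8-C4 drops to a single bond. On the right, C2-N1 is drawn as a double bond, and the new five-membered ring holds C8, C2, N1, N9 and C4. At the saddle point, the reacting atoms form a ring of five atoms.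

We take the saddle point and the minima on both sides as optimised at B3LYP-D3(BJ)/def2-SVP. Every other level here is a single point on those structures. So we have three questions for the board. How high is the saddle point above the two molecules? How much energy separates the two sides of the step? And how far do those numbers differ from level to level?

Energies are given in electronic energy at B3LYP-D3(BJ)/def2-SVP in the gas phase and a barrier is counted from the separated molecules, unless something else is named. For the saddle point, the optimised structures yield a 6.9 kcal/mol barrier at B3LYP-D3(BJ)/def2-SVP in the gas phase, in electronic energy, above the separated molecules. For the whole step, the calculation has a -61.6 kcal/mol reaction energy at B3LYP-D3(BJ)/def2-SVP in the gas phase, in electronic energy, between the separate, relaxed molecules of the two sides.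

Which level do we take next? Let us go one basis set after another, staying with the dispersion-corrected functional and changing only the basis set. Single points there give a 6.1 kcal/mol barrier at B3LYP-D3(BJ)/6-31G(d)//B3LYP-D3(BJ)/def2-SVP in the gas phase, in electronic energy, above the separated molecules. Across the step, we now read a -63.0 kcal/mol reaction energy at B3LYP-D3(BJ)/6-31G(d)//B3LYP-D3(BJ)/def2-SVP in the gas phase, in electronic energy, between the separate, relaxed molecules of the two sides. In electronic energy in the gas phase, the change from B3LYP-D3(BJ)/def2-SVP to B3LYP-D3(BJ)/6-31G(d)//B3LYP-D3(BJ)/def2-SVP moves the barrier, counted from the separated molecules, by 0.8 kcal/mol: the two values count as about the same.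

Then we keep that basis set and take the dispersion term away. For the saddle point, this single point returns a 14.0 kcal/mol barrier at B3LYP/6-31G(d)//B3LYP-D3(BJ)/def2-SVP in the gas phase, in electronic energy, above the separated molecules. The two sides of the step are separated by a -54.8 kcal/mol reaction energy at B3LYP/6-31G(d)//B3LYP-D3(BJ)/def2-SVP in the gas phase, in electronic energy, between the separate, relaxed molecules of the two sides. In electronic energy in the gas phase, the change from B3LYP-D3(BJ)/def2-SVP to B3LYP/6-31G(d)//B3LYP-D3(BJ)/def2-SVP raises the barrier, counted from the separated molecules, by 7.1 kcal/mol.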